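Which groups sit at the reacting atoms of `C[C:4]#[N+:6][CH2-:1].NC(=O)[CH:2]=[CH2:5]>>C[C:4]1=[N:6][CH2:1][CH2:5][C@@H:2]1C(N)=O`?

As drawn, from left to right, this step is a 1,3-dipolar cycloaddition of a nitrile ylide to an alkene.

In the nitrile ylide, C4 carries a methyl group and C1 is a methylene end. The drawing places a positive charge on N6 and a negative charge on C1. In the alkene, acrylamide, C2 carries the primary amide group and C5 is a terminal methylene.

Which bonds are new on the product side? Two bonds form, each joining a carbon of the ylide to a carbon of the alkene: C4-C2 forms at the amide-bearing carbon, and C1-C5 forms at the terminal methylene.

Which bonds are gone? No sigma bond breaks as drawn. C2-C5 drops to a single bond, and the carbon-nitrogen triple bond of the ylide is drawn as a double bond on the product side.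

What stands on the product side? One neutral molecule, a cyclic imine with a five-membered ring holding one nitrogen. The drawn charges are absent there, and C2 is a stereocentre, drawn in one configuration.

The geometries, the harmonic frequencies and the energies all come from one level, B3LYP-D3(BJ)/def2-SVP in the gas phase; for both reaction energies the reactant side's energy is taken off the product side's: a difference between the separate, relaxed molecules of the two sides; in this class two molecules become one.

This step has an electronic reaction energy of -71.9 kcal/mol; with zero-point energy it stands at -65.8 kcal/mol: a correction of +6.1 kcal/mol.

Every vibration keeps some energy even at absolute zero, its zero-point energy; where two molecules join, part of their translation and rotation turns into new vibrations, which add to the product side's zero-point energy.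

Class aside, over 22,029 computed steps in which two molecules become one, none larger than 28 non-hydrogen atoms, the median correction is +4.5 kcal/mol, four in five from +3.4 kcal/mol to +5.6 kcal/mol; for a similar step of a class not counted here: add 4.5 kcal/mol to its electronic reaction energy; margin 1.1 kcal/mol. That count is mostly of cycloadditions, though, and a whole class of any kind can lie outside its margin.

Among 262 counted steps of this class the median correction is +6.1 kcal/mol; +5.6 kcal/mol to +6.6 kcal/mol holds four in five; this step's own correction lies inside that range.

For a further step of the class: add 6.1 kcal/mol to its electronic reaction energy to obtain the one with zero-point energy; margin 0.5 kcal/mol, as far as that range reaches from the median; the two margins come from how far the corrections scatter; the error of the level itself is in neither.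

This step by the coarser rule: -67.4 kcal/mol, against -65.8 kcal/mol from the calculation, a gap of 1.6 kcal/mol, outside that rule's margin of 1.1 kcal/mol.

With the class's median, -71.9 kcal/mol plus 6.1 kcal/mol, the estimate for this step, -65.8 kcal/mol, meets the computed value to the tenth; of the two the class's rule lands nearer.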